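Two molecules go in and one ring comes out: `Fc1cccc([C:7]#[N+:4][O-:1])c1.CO[C:6]#[C:5]C>>CO[c:6]1[o:1][n:4][c:7](-c2cccc(F)c2)[c:5]1C`.

The forecaster pictured a five-membered ring closing across the triple bond. I check that against the atoms before I go on.

The step drawn here, read from left to right, is a 1,3-dipolar cycloaddition of a nitrile oxide to an alkyne.

Partner A is `[O-:1][N+:4]#[C:7]c1cccc(F)c1`, which bears O1, N4 and C7, and partner B is `C[C:5]#[C:6]OC`, which bears C5 and C6.

I walk round the atoms. In partner A, C7 is bonded to the fluorophenyl ring and to N4, and N4 is bonded to O1. N4 has a formal positive charge and O1 a formal negative one. In partner B, C5 and C6 share the triple bond. C5 carries a methyl group and C6 carries a methoxy group. Two bonds form: C7-C5 and O1-C6. In the product, O1, N4, C7, C5 and C6 make up a five-membered ring. The methyl group stays on C5, the methoxy group stays on C6, and the fluorophenyl ring stays on C7. Nothing leaves: every atom of both partners ends up in the product. I commit to that map of atoms.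

Next I follow the forecaster's reasoning, one link at a time. The forecaster reasoned that the methoxy group on C6 would push electron density onto C5. C5 would then be the nucleophilic end of the alkyne. The forecaster assumed that C7 next to the positively charged nitrogen would be the electrophilic end of the dipole. The pairing of C7 with C5 and of O1 with C6 should then suit that polarity. The carbon-carbon bond should form ahead of the carbon-oxygen bond. At the saddle point the carbon-oxygen distance should still be the longer of the two.

For the barrier, the forecaster reasoned that this addition should be easy by nature. The methoxy group on the alkyne should ease it further through a better donor-acceptor match. The forecaster guessed a single figure for the barrier. For the look of the transition state, the forecaster argued that a strongly exothermic step should come early. Both new bonds should still be long relative to their final values. The forecaster guessed a figure for each of the two distances as well.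

Now I open the calculation. Geometry comes before energy. How long is the carbon-carbon contact at the saddle point?

The optimised structure has a C7-C5 distance of 2.23 Å at the transition state. The forecast of 2.15 Å for C7-C5 is 0.08 Å shorter than the calculated value and counts as a hit. I hold the other end of the path beside it. The closed ring has a C7-C5 distance of 1.44 Å at the product end of the path.

Now the oxygen side. How long is that contact?

The saddle point shows an O1-C6 distance of 2.50 Å at the transition state. The forecast of 2.55 Å for O1-C6 is 0.05 Å longer than the calculated value and counts as a hit. The closed ring has an O1-C6 distance of 1.34 Å at the product end of the path.

Distances are one ruler. I want a second ruler now. By bond order is meant the Wiberg bond order in the IAO basis, by charge the IAO charge, at B3LYP-D3(BJ)/def2-SVP. How far have the new bonds come? The saddle point carries a C7-C5 bond order of 0.26 at the transition state and an O1-C6 bond order of 0.15. C7-C5 stands at 21% of its change in bond order. O1-C6 stands at 13% of its change in bond order. The two forming bonds have made 17% of their change in bond order on average.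

Now I place the saddle point on the path. The blind forecast that the transition state would be early holds: the transition state is early.

The bonds inside the two partners deserve a look as well. The saddle point also has an N4-O1 bond order of 1.39 at the transition state, a C7-N4 bond order of 2.10 and a C5-C6 bond order of 2.41.

What about the sequence along the path? Along the path the bonds change in one stage. Along the path O1-C6 lags behind C7-C5.

The motion across the saddle point is my final check on geometry. The calculation finds a single imaginary frequency of 419i cm-1. Of the stretching of the two forming bonds in the imaginary mode, C7-C5 makes up 71%. Of the stretching of the two forming bonds in the imaginary mode, O1-C6 makes up 29%.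

Energy at last. Unless the sentence names something else, read every energy as electronic energy at M06-2X/def2-TZVP on geometries from B3LYP-D3(BJ)/def2-SVP in the gas phase and every barrier as measured from the separated molecules.

I start with the whole step. It comes with a reaction energy of -87.6 kcal/mol at M06-2X/def2-TZVP//B3LYP-D3(BJ)/def2-SVP in the gas phase, in electronic energy, between the separate, relaxed molecules of the two sides.

Now the climb. I split it into what each partner pays and what the contact between them returns. The 18.3 kcal/mol of electronic energy to distort partner A, the 8.9 kcal/mol of electronic energy to distort partner B and the electronic interaction energy of -16.3 kcal/mol between them add up to the barrier of 10.9 kcal/mol in electronic energy above the separated molecules at B3LYP-D3(BJ)/def2-SVP in the gas phase.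

One barrier remains, and it is the one I came for. The calculation gives an 18.7 kcal/mol barrier at M06-2X/def2-TZVP//B3LYP-D3(BJ)/def2-SVP in the gas phase, in electronic energy, above the separated molecules. The blind forecast of 9.5 kcal/mol for the barrier in electronic energy above the separated molecules at M06-2X/def2-TZVP//B3LYP-D3(BJ)/def2-SVP in the gas phase lies 9.2 kcal/mol under the calculated value.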